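`[H]/N=[C:9](/C)[O:8][C:7](=C)[O:2]C`

Both reactions keep the same skeleton. An imidate carbon, C9, carries a methyl group and the nitrogen, and is tied through O8 to a vinylic carbon, C7, which also holds a second oxygen, O2. In both, the reactant splits into ketene and a compound in which C9 holds O2 in place of O8. Read off the drawn structures, C9-O2 forms, C9-O8 breaks and C7-O2 breaks, while C7-O8 rises to a double bond. The four reacting atoms make a ring of four atoms at the saddle point.

The one thing that varies is the group on O2. In `[H]/N=[C:9](/C)[O:8][C:7](=C)[O:2]C` it is methyl, in `[H]/N=[C:9](/C)[O:8][C:7](=C)[OH:2]` it is hydrogen. That group sits directly on a reacting atom: O2 gives up its bond to C7 and takes up a bond to C9. The methyl case written out with labels is `[H]/N=[C:9](/C)[O:8][C:7](=C)[O:2]C>>[H]/N=[C:9](/C)[O:2]C.C=[C:7]=[O:8]`.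

What does this swap do to the barrier? Which bonds have changed furthest at each saddle point? What charge does O2 carry there? Where does each reaction come out in energy?

A word on conventions comes before any energy: unless something else is named, an energy here is an electronic energy at B3LYP-D3/TZVP in the gas phase, and a barrier is counted from the reactant as the data set optimised it on its own. The energies are the RGD1 data set's own, at B3LYP-D3/TZVP; the set assigned each saddle point to its reaction with a trained classifier and reports no path followed from any of them at a DFT level; bond orders and charges are ours, at B3LYP-D3(BJ)/def2-SVP on the data set's geometries. On the barrier, the computed result is that from the hydrogen member to the methyl member the barrier in electronic energy at B3LYP-D3/TZVP in the gas phase (above the reactant as the data set optimised it on its own) goes down by 1.6 kcal/mol, from 48.2 kcal/mol to 46.6 kcal/mol.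

Now the two saddle points, one picture each. For everything about bonds and charges, the bond orders are of Wiberg's kind, in the IAO basis and the charges are IAO charges, at B3LYP-D3(BJ)/def2-SVP on the data set's geometries. The varied group stands on O2. The bonds to ask about are those that O2 takes part in, C9-O2 and C7-O2, each set against C9-O8. For the methyl member, C9-O8 is further along than C9-O2 at the transition state of the methyl member, and at the transition state of the methyl member, C7-O2 is less advanced than C9-O8. Turning to the hydrogen member, at the transition state of the hydrogen member, C9-O2 is less advanced than C9-O8, and at the transition state of the hydrogen member, C9-O8 is further along than C7-O2. As to where the saddle point lies between the two sides, the transition state is central in both members.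

Next comes the atom that bears the varied group. In the computed charges, the charge on O2 at the transition state of the methyl member, -0.29 e, is more positive than that at the transition state of the hydrogen member, -0.46 e. For the other reacting atoms and for the overall measures of bond change, the two members are about the same in the mean share of their change in bond order that the three forming and breaking bonds have made, the charge on C9, the charge on O8, the charge on C7 and the synchronicity, all at the transition state.

What remains is the product side, where ketene is common to both and the imidate product carries either methyl or hydrogen on O2. There the reaction energy in electronic energy at B3LYP-D3/TZVP in the gas phase (between the molecules of the two sides, each as the data set optimised it on its own) for the hydrogen member, 1.1 kcal/mol, is lower than that for the methyl member, 5.2 kcal/mol.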